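Let us begin at the reactant end of the path and read the reaction as it is drawn: `C[BH-:1](C)[O+:6]=[CH:4]Cc1ccc(Cl)cc1>>C[B:1](C)[O:6][CH2:4]Cc1ccc(Cl)cc1`.

Take the left side atom by atom, and do it with me. B1 carries two methyl groups, H1 and O6, which makes four bonds, and it bears a formal negative charge. O6 bears a formal positive charge and is joined to C4 by a double bond. C4 holds one hydrogen of its own and a methylene group, and that group leads to a six-membered ring with a chlorine atom on it.

Now look at the right side. B1 has three bonds, to its two methyl groups and to O6. The former H1 stands on C4, which now holds two hydrogens. O6 links B1 and C4 through single bonds, and both formal charges are gone. The methylene group, the ring and the chlorine atom are drawn alike on both sides.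

So you can write down the changes from the drawing alone. The H1-C4 bond forms, B1-H1 breaks, and C4-O6 drops to a single bond. All of this centres on H1, which moves from one partner to the other.

As drawn, from left to right, this step is a hydride shift from boron to carbon in the Lewis adduct of a borane and a carbonyl compound.

Energies come next, so you need the convention for them. For this case, energies are given in electronic energy at B3LYP-D3(BJ)/def2-SVP in the gas phase, unless something else is named, and a barrier is counted from the minimum at the reactant end of the path. Bond orders come in as well, and the charges are IAO charges and the bond orders are of Wiberg's kind, in the IAO basis.

Now watch H1 and its two partners, C4 and B1. At 2% of the stretch of the path in which the bonds change the electronic energy at B3LYP-D3(BJ)/def2-SVP in the gas phase is 10.2 kcal/mol above the minimum at the reactant end of the path, with H1-C4 at 2.11 Å (bond order 0.04), B1-H1 at 1.23 Å (0.88).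

Where does the transition state lie? The transition state lies at 18% of the stretch of the path in which the bonds change.

And how high does it stand? The climb comes out as a barrier of 10.8 kcal/mol in electronic energy above the minimum at the reactant end of the path at B3LYP-D3(BJ)/def2-SVP in the gas phase. Beside it stands a barrier of 9.9 kcal/mol in electronic energy above the minimum at the reactant end of the path at ωB97M-V/def2-TZVP//B3LYP-D3(BJ)/def2-SVP in the gas phase.

How far have the bond changes come at that transition state? Judged by how far the bond changes have come at the transition state, 13% on average (under 40% early, over 60% late), the transition state is early; the per cent of the stretch says where it lies on the way, which is another measure.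

What does the path look like as a whole? Along the path the bonds change in one stage.

Stay with H1 as you move on, and look once more at H1-C4 and B1-H1. At 74% of the stretch of the path in which the bonds change the electronic energy at B3LYP-D3(BJ)/def2-SVP in the gas phase is 16.3 kcal/mol below the minimum at the reactant end of the path, with H1-C4 at 1.15 Å (bond order 0.76), B1-H1 at 1.67 Å (0.14).

The point at 74% of that stretch is not the path's end: its energy stands 30.7 kcal/mol above the minimum at the product end of the path. The step as a whole has a reaction energy of -47.0 kcal/mol in electronic energy between the minima at the two ends of the path at B3LYP-D3(BJ)/def2-SVP in the gas phase.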